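`C[C:3](C)([CH:6]=O)[CH:4]1C[C:7]1(C)O`

The bonds that change lie in a ring of four atoms, C3, C4, C7 and C6, and the step is written `C[C:3](C)([CH:6]=O)[CH:4]1C[C:7]1(C)O>>C[C:3](C)=[CH:4]C[C:7](C)(O)[CH:6]=O`. In the reactant `C[C:3](C)([CH:6]=O)[CH:4]1C[C:7]1(C)O`, C3 is a quaternary carbon that bears two methyl groups, the formyl carbon C6 and the ring carbon C4. C4 belongs to a cyclopropane whose other members are an unlabelled methylene carbon and C7, and C7 bears a methyl group and a hydroxyl group. In the product `C[C:3](C)=[CH:4]C[C:7](C)(O)[CH:6]=O`, the three-membered ring is open. The formyl group sits on C7, beside the methyl and hydroxyl groups, and C3 and C4 are joined by a double bond, with the methylene carbon between C4 and C7.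

Setting the two drawings side by side gives the list of changes. C7-C4 breaks, which opens the cyclopropane. C3-C6 breaks, which detaches the formyl carbon from the quaternary centre. C7-C6 forms, which attaches the formyl carbon to the carbinol carbon. C3-C4 rises to a double bond. The formyl group thus exchanges one carbon neighbour for another across the four-membered ring, and C6 keeps its oxygen and its hydrogen in both drawings.

Three questions arise from this list. How far apart are the atoms of each forming or breaking bond at the saddle point? Which of the two breaking bonds has changed more there? How much double-bond character does the link between C3 and C4 hold at that geometry?

For the distances, the calculation gives C7-C4 at 2.04 Å and C3-C6 at 1.76 Å and C7-C6 at 2.03 Å at the transition state. The formyl carbon is held between its two carbon partners, and C7-C6 at the transition state, 2.03 Å, is longer than C3-C6, 1.76 Å.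

Distances alone do not tell how far a bond has changed, and a second measure is needed: by bond order is meant the Wiberg bond order in the IAO basis, by charge the IAO charge, at B3LYP-D3(BJ)/def2-SVP on the data set's geometries. For the cyclopropane bond the calculation gives a C7-C4 bond order of 0.26 at the transition state, and for the bond to the departing formyl carbon a C3-C6 bond order of 0.59. On the two breaking bonds: at the transition state, C3-C6 is less advanced than C7-C4. The new bond to the formyl carbon shows a C7-C6 bond order of 0.43 at the transition state, and the emerging alkene link shows a C3-C4 bond order of 1.17. As shares of the whole change, on average the three forming and breaking bonds stand at 52% of their change in bond order, and the transition state is central.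

How high does such a four-membered arrangement stand in energy? A convention comes before the answer: unless something else is named, an energy here is an electronic energy at B3LYP-D3/TZVP in the gas phase, and a barrier is counted from the reactant as the data set optimised it on its own. The RGD1 data set reports no path followed from this saddle point at a DFT level; it assigned the saddle point to this reaction with a trained classifier; the energies, at B3LYP-D3/TZVP, are the set's own, and the bond orders and charges are ours, at B3LYP-D3(BJ)/def2-SVP on the set's geometries. The data set lists this step in the opposite direction: the side told here as the reactant is the one that it lists as the product, and the barrier told here is counted from the data set's own energies of the saddle point and of that side. The calculation gives a barrier in electronic energy at B3LYP-D3/TZVP in the gas phase (above the reactant as the data set optimised it on its own) that comes to 61.2 kcal/mol. How do the cyclopropanol and the open-chain hydroxy aldehyde compare? The calculation gives a -10.8 kcal/mol reaction energy in electronic energy at B3LYP-D3/TZVP in the gas phase (between the molecules of the two sides, each as the data set optimised it on its own). For the way back, in which the formyl group returns to C3 and the three-membered ring closes, the calculation gives a reverse barrier in electronic energy at B3LYP-D3/TZVP in the gas phase (above the product as the data set optimised it on its own) that comes to 72.0 kcal/mol.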